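Notes to self on this pair. Read the drawing: `C[C:8](=[CH2:7])[C:2](F)=[CH2:1].Brc1ccc(C[CH:3]=[O:9])cc1>>C[C:8]1=[C:2](F)[CH2:1][O:9][C@@H:3](Cc2ccc(Br)cc2)[CH2:7]1`. The diene `[CH2:7]=[C:8](C)[C:2](=[CH2:1])F` is common to both members: C2 carries a fluorine, C8 carries the methyl group, and the two methylene ends are C1 and C7. The aldehyde partner is `[O:9]=[CH:3]Cc1ccc(Br)cc1` in the 4-bromophenyl member and `[O:9]=[CH:3]CF` in the fluoro member. In both, C3 is the aldehyde carbon and O9 its oxygen. Two bonds form, C7-C3 and C1-O9, and they close a six-membered ring with O9 in it. C3-O9 drops to a single bond, C8-C2 rises to a double bond, and C7-C8 and C2-C1 each drop to a single bond. The product is `CC1=C(F)CO[C@@H](Cc2ccc(Br)cc2)C1` in the 4-bromophenyl member and `CC1=C(F)CO[C@H](CF)C1` in the fluoro member.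

So what is changed? One group, on the carbon joined to C3. That carbon carries a fluorine in the fluoro member and a 4-bromophenyl ring in the other. The change sits next to a reacting atom, and its own carbon forms no new bond.

The forecaster reasoned that the fluorine would pull electron density through the saturated carbon and lower the acceptor orbital of the aldehyde. It reasoned that a carbon bearing an aryl ring would be only mildly withdrawing. It expected the aryl ring to gain some dispersion stabilization, which would partly offset the weaker pull. The forecaster concluded that the fluoro member should have the lower barrier, and it guessed a figure for the gap.

Energies now: unless something else is named, barriers are counted from the separated molecules and given in electronic energy, in the gas phase, at ωB97M-V/def2-TZVP//B3LYP-D3(BJ)/def2-SVP. Each member's transition state is the endo one; the exo paths are not compared here. On the sign of the effect, the blind forecast that the fluoro member would have the lower barrier holds: the barrier in electronic energy above the separated molecules at ωB97M-V/def2-TZVP//B3LYP-D3(BJ)/def2-SVP in the gas phase for the fluoro member, 23.9 kcal/mol, is lower than that for the 4-bromophenyl member, 27.0 kcal/mol. The blind forecast of 1.5 kcal/mol for the gap by which the fluoro member would lie below the other, both barriers taken in electronic energy above the separated molecules at ωB97M-V/def2-TZVP//B3LYP-D3(BJ)/def2-SVP in the gas phase, came out 1.6 kcal/mol too small, which counts as a hit. Going from one member to the other, the barrier in electronic energy above the separated molecules at ωB97M-V/def2-TZVP//B3LYP-D3(BJ)/def2-SVP in the gas phase of the 4-bromophenyl member lies 3.1 kcal/mol above that of the fluoro member.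

Now the transition states. The group sits next to C3. The bonds to ask about are C7-C3, then C1-O9. For the progress of these bonds, bond orders are Wiberg bond orders in the IAO basis, at B3LYP-D3(BJ)/def2-SVP. The fluoro member's saddle point shows lengths of 1.97 Å for C7-C3 and 2.14 Å for C1-O9 at the transition state of the fluoro member. The 4-bromophenyl member's saddle point shows lengths of 1.96 Å for C7-C3 and 2.10 Å for C1-O9 at the transition state of the 4-bromophenyl member. The two members are about the same in the C7-C3 distance, the mean share of their change in bond order that the two forming bonds have made and the synchronicity, all at the transition state. At the bond to O9, C1-O9 at the transition state of the 4-bromophenyl member, 2.10 Å, is shorter than that bond at the transition state of the fluoro member, 2.14 Å. Within each member, C7-C3 is further along than C1-O9 at the transition state of the fluoro member, and at the transition state of the 4-bromophenyl member, C7-C3 is further along than C1-O9. Along the path, the transition state is central in both members.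

Where does the step end? The fluoro member ends it with a reaction energy for the fluoro member of -29.1 kcal/mol in electronic energy between the separate, relaxed molecules of the two sides at ωB97M-V/def2-TZVP//B3LYP-D3(BJ)/def2-SVP in the gas phase. The 4-bromophenyl member ends it with a reaction energy for the 4-bromophenyl member of -28.1 kcal/mol in electronic energy between the separate, relaxed molecules of the two sides at ωB97M-V/def2-TZVP//B3LYP-D3(BJ)/def2-SVP in the gas phase.

Last check on the barriers: the barrier in electronic energy above the separated molecules at B3LYP-D3(BJ)/def2-SVP in the gas phase for the fluoro member, 16.7 kcal/mol, is lower than that for the 4-bromophenyl member, 20.6 kcal/mol.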